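What do the drawn structures show before any energy is asked for? The reactant `COC[C@H:6]1[CH:5]=[CH:8][CH:1]=[CH:9]C1` is a six-membered ring with two conjugated double bonds. C6 is a saturated ring carbon that carries the hydrogen H6 and a methoxymethyl group, and it is joined to C5. The chain C5, C8, C1, C9 is the diene. In the product `COC[C:6]1=[CH:5][CH:8]=[CH:1][CH2:9]C1` the hydrogen stands on C9. H6-C6 breaks and H6-C9 forms. C6-C5 rises to a double bond, C5-C8 drops to a single bond, C8-C1 rises to a double bond, and C1-C9 drops to a single bond. The methoxymethyl group ends on an alkene carbon at one end of the new diene.

How high would one put the climb from this alone? The forecaster reasoned that the six-membered ring keeps C6 and C9 apart, and it thought that the bonds to the migrating hydrogen would be long and weak at the top. The barrier was expected to be high. The forecaster judged that the methoxymethyl group would give scant electronic help, though it might ease the loss of H6 from C6 slightly. The product should be the more stable side, the forecaster argued, since its double bond would carry one substituent more.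

What has to be fixed before a barrier can be quoted? One convention: barriers are counted from the reactant at its lowest located minimum; unless something else is named they are given in electronic energy, in the gas phase, at ωB97M-V/def2-TZVP//B3LYP-D3(BJ)/def2-SVP. The saddle point then stands at a 44.0 kcal/mol barrier in electronic energy above the reactant at its lowest located minimum at ωB97M-V/def2-TZVP//B3LYP-D3(BJ)/def2-SVP in the gas phase. The blind forecast of 38.0 kcal/mol for the barrier in electronic energy above the reactant at its lowest located minimum at ωB97M-V/def2-TZVP//B3LYP-D3(BJ)/def2-SVP in the gas phase was 6.0 kcal/mol too low.

From where else can the count start? Counting from the end of the path itself yields a 43.5 kcal/mol barrier in electronic energy above the minimum at the reactant end of the path at ωB97M-V/def2-TZVP//B3LYP-D3(BJ)/def2-SVP in the gas phase.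

What do other levels say on the same geometries? Side by side, with the saddle point and the minima on both sides kept as optimised at B3LYP-D3(BJ)/def2-SVP, the barrier in electronic energy above the reactant at its lowest located minimum in the gas phase comes to 42.1 kcal/mol at B3LYP-D3(BJ)/def2-SVP, 43.9 kcal/mol at ωB97X-D/def2-SVP, 44.5 kcal/mol at ωB97X-D/def2-TZVP and 44.0 kcal/mol at ωB97M-V/def2-TZVP. Against the geometry's own level, going from B3LYP-D3(BJ)/def2-SVP to ωB97X-D/def2-SVP//B3LYP-D3(BJ)/def2-SVP, in electronic energy in the gas phase, raises the barrier, counted from the reactant at its lowest located minimum, by 1.8 kcal/mol. With the other basis set, going from B3LYP-D3(BJ)/def2-SVP to ωB97X-D/def2-TZVP//B3LYP-D3(BJ)/def2-SVP, in electronic energy in the gas phase, raises the barrier, counted from the reactant at its lowest located minimum, by 2.4 kcal/mol.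

Where do the two sides stand against each other? The calculation gives a reaction energy in electronic energy between the separate, relaxed molecules of the two sides at ωB97M-V/def2-TZVP//B3LYP-D3(BJ)/def2-SVP in the gas phase that comes to -1.4 kcal/mol. On this quantity, the blind forecast of -2.5 kcal/mol for the reaction energy in electronic energy between the separate, relaxed molecules of the two sides at ωB97M-V/def2-TZVP//B3LYP-D3(BJ)/def2-SVP in the gas phase was 1.1 kcal/mol too low, which counts as a hit.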